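Two bonds have to break in `C[C@H:2]1[O:5][C:8](=O)[CH2:7][CH:3]=[C:9]1c1ccoc1>>C/[CH:2]=[C:9](\c1ccoc1)[CH:3]=[CH2:7].O=[C:8]=[O:5]`: C7-C8 and C2-O5. Nothing joins two atoms that were apart in the reactant, and the other changes concern bonds that are already there. C7-C3 rises to a double bond, C9-C2 rises to a double bond, O5-C8 rises to a double bond, and C3-C9 drops to a single bond.

Start with the ring as drawn. The reactant is a six-membered lactone. Walk round it from the ring oxygen: O5 is bonded to C8, the carbonyl carbon; C8 is bonded to the methylene carbon C7; C7 is bonded to C3, which carries one hydrogen; C3 is double-bonded to C9; C9 is bonded to C2; and C2 is bonded back to O5. The furan ring stands on C9. C2 bears a methyl group and a hydrogen, and it is the one stereocentre in the molecule.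

Now look at the two bonds that break. One ends at O5 and the other at C8, and those two atoms are bonded to each other. Cut both, and that pair leaves the ring as `O=[C:8]=[O:5]`, with the carbonyl oxygen on C8 as its second oxygen. The four carbons left behind, C2, C9, C3 and C7, make an open chain. Each end of that chain gains a double bond to its neighbour, and the double bond in the middle is given up. What remains is the diene `[CH2:7]=[CH:3]/[C:9](=[CH:2]/C)c1ccoc1`. C2 is now an alkene carbon holding the methyl group, and its stereocentre is gone. C7 is a methylene end, and the furan ring stays on C9, an inner carbon of the diene.

Each number in a solvent rests on single points at the gas-phase geometries, in electronic energy at B3LYP-D3(BJ)/def2-SVP, and is set against the gas phase; the barrier is counted from the minimum at the reactant end of the path; up to 0.5 kcal/mol counts as about the same. For this step, which takes the lactone to the diene and carbon dioxide, the calculation gives a barrier of 38.4 kcal/mol in the gas phase. In the conductor-like model acetonitrile lowers the barrier by 2.3 kcal/mol and toluene lowers it by 1.1 kcal/mol. The departing fragment carries O5 and the carbonyl oxygen on C8. In SMD acetonitrile lowers the barrier by 1.7 kcal/mol and toluene lowers it by 0.8 kcal/mol. Between the conductor-like model and SMD the barrier differs most for acetonitrile: by 0.6 kcal/mol, SMD's being the higher. The furan ring on C9 has no bond among those that change. Charges are IAO charges. The labelled atoms are C2, C3, C7, C8, C9 and O5, the ring atoms of the lactone as drawn, and at them C7-C8 and C2-O5 break, C7-C3, C9-C2 and O5-C8 rise to double bonds, and C3-C9 drops to a single bond. Signs aside, the labelled atoms bear about as much charge at the transition state as at the reactant end of the path. Of every 100 steps computed alike whose labelled atoms bear about as much charge, signs aside, at the transition state, acetonitrile in the conductor-like model lowers the barrier in 55, leaves it about the same in 33 and raises it in 12: this step is one of the 55 with the lower barrier; in SMD acetonitrile lowers this step's barrier.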